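How high is the barrier when one aromatic ring has to swing past its neighbour? We turn to the board and draw `c1n[c:7]([CH3:1])[n:4]([cH:8]1)-[c:2]1[c:5](-[c:6]2cc(ccc2)C#N)nc(Nc2nccnc2)[s:3]1`, compound P, and beside it `[c:13]1([c:17](ccc(F)[cH:16]1)[Br:11])-[n:12]1[c:14]([CH3:18])c(CN2CCN(c3c(cc(cc3)N3C(=O)O[C@@H](CNC(=O)C)C3)F)CC2)c[c:15]1-[c:9]1c(cc(cc1)F)F`, compound Q. Each shows the passage of two linked aromatic rings through a common plane. In both drawings the axis leaves a ring nitrogen of a five-membered ring and reaches a ring carbon of the partner, and that nitrogen has a ring carbon on each side of it. Both geometries and energies were taken from a neural network potential named OrbMol v2. The partner is where the drawings part: a five-membered ring holding sulfur and nitrogen in compound P, a six-membered ring of carbons in compound Q. We write down what sits on each edge of the axis, one drawing at a time. Next to the axis of compound P, C8 bears a hydrogen, C7 bears a methyl group, S3 is bare and C5 bears an aryl ring. Around N12-C13 of compound Q, C17 bears a bromine, C16 bears a hydrogen, C15 bears an aryl ring and C14 bears a methyl group. Now we take the rings of compound P through the crossing and follow the atoms as they meet. Going through the plane brings C7 of compound P past S3 and C8 past C5. The angle between the two ring planes of compound P goes from about 80° in the form it leaves to 0° in the transition structure and to about 80° in the form it reaches. A turn about C5-C6 of compound P comes with the motion. Where C7 of compound P passes S3, the nearest approach is H1···S3 at 2.74 Å. Gas-phase electronic energy is meant, measured from the starting minimum. On the board we put a climb of 9.6 kcal/mol to the saddle point for compound P. Each barrier comes from one starting conformer only. The end minus the start of compound P comes to 0.7 kcal/mol, and the two count as level. The potential was built to copy ωB97M-V/def2-TZVPD. We move our pen across to compound Q and walk its rings through the same crossing, atom by atom. In the flat form of compound Q C15 lines up with C16, and C14 with C17. The twist of one ring against the other of compound Q goes from about 80° in the form it leaves to 13° at the transition state and to about 75° in the form it reaches. At the saddle point the torsion C15-N12-C13-C17 of compound Q comes to -175°. Where C15 of compound Q passes C16, C9···H16 closes to 2.13 Å at the transition state. At the transition state, where C14 of compound Q meets C17, H18···Br11 is down to 2.69 Å. The angle C15-N12-C13 of compound Q reads 121° in the transition state, against 126° in the form it leaves and 127° in the form it reaches. At the transition state N12-C13 of compound Q comes to 1.44 Å; it is 1.42 Å in the form it leaves and 1.42 Å in the form it reaches. Next to the first figure we now write a barrier of 35.5 kcal/mol for compound Q. One transition state was computed for each molecule, and more may exist. The end minus the start of compound Q is 0.3 kcal/mol, too little to call one the lower. The barrier of compound Q is 25.9 kcal/mol higher than that of compound P. We keep the whole drawings in view as we set the two figures side by side: compound P carries a pyrazine ring on an amino link and a benzene ring with a nitrile, and compound Q carries a piperazine ring leading to a fluorinated benzene ring and an oxazolidinone ring with its acetamide arm. These molecules differ in more than the groups beside the axis.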